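Notes to self on the ring expansion `[O:6]=[CH2:8].O=[c:9]1nc[c:4]1=O>>O=[C:9]1N=C[C:4](=O)[O:6][CH2:8]1`. Start with what is drawn. The small partner `[O:6]=[CH2:8]` is a carbonyl group with two hydrogens on C8 and nothing else. The other partner `O=[c:9]1nc[c:4]1=O` is a ring of four atoms: C4 and C9 each carry an exocyclic oxygen and are bonded to each other, C9 is also bonded to the ring nitrogen, and C4 to the ring carbon that bears a hydrogen. In the product `O=[C:9]1N=C[C:4](=O)[O:6][CH2:8]1` the ring has six atoms, with O6 and C8 sitting between C4 and C9. So the bookkeeping is this: C4-O6 forms, C8-C9 forms, C4-C9 breaks, and C8-O6 drops to a single bond. The reacting atoms C4, O6, C8 and C9 make a ring of four atoms at the transition state.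

What would one expect from the drawings alone? The forecaster reasoned that C4-C9 was the weak point of the small ring. It reasoned that stretching this bond would leave C4 electrophilic and C9 nucleophilic. The forecaster pictured O6 as the nucleophilic end of the small partner and C8 as its electrophilic end. It therefore expected C4-O6 to change before C8-C9, with the second closure coming on the far side of the top. The path should then run in two stages through a single transition state. For the height, the forecaster argued that a carbon-carbon bond and part of a carbonyl pi bond would have to be given up with only weak compensation. The forecaster judged that C4-C9 would need to stretch before O6 could bind, and that the transition state should therefore be central.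

Now along the path. Conventions once: unless something else is named, an energy here is an electronic energy at B3LYP-D3(BJ)/def2-SVP in the gas phase, and a barrier is counted from the complex of the two partners. Also, the bond orders are of Wiberg's kind, in the IAO basis and the charges are IAO charges.

On the way up, the thing to look at is the old ring bond against the two new contacts: at 25% of the stretch of the path in which the bonds change the electronic energy at B3LYP-D3(BJ)/def2-SVP in the gas phase is 26.1 kcal/mol above the complex of the two partners, with C4-O6 at 2.30 Å (bond order 0.06), C8-C9 at 2.50 Å (0.06), C4-C9 at 1.96 Å (0.54). As for where the top lies, the transition state comes at 46% of the stretch of the path in which the bonds change. Its height comes out as a 39.8 kcal/mol barrier in electronic energy above the complex of the two partners at B3LYP-D3(BJ)/def2-SVP in the gas phase. With the second functional on the same geometry the result is a 45.2 kcal/mol barrier in electronic energy above the complex of the two partners at ωB97M-V/def2-TZVP//B3LYP-D3(BJ)/def2-SVP in the gas phase. About that height: the blind forecast of 29.0 kcal/mol for the barrier in electronic energy above the complex of the two partners at B3LYP-D3(BJ)/def2-SVP in the gas phase came out 10.8 kcal/mol too low. The blind forecast that the transition state would be central holds: judged by how far the bond changes have come, the transition state is central.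

Next question: which bond moves when? For the breaking bond and the new bond at C4, along the path C4-O6 lags behind C4-C9. The midpoints of these two: C4-C9 reaches half of its change at 36% of the stretch of the path in which the bonds change, and C4-O6 reaches half of its change at 64% of that stretch. The other new bond has its own midpoint: C8-C9 reaches half of its change at 59% of that stretch. At the top itself, C8-C9 and C4-O6 are about equally far along at the transition state. On the sequence of the two new bonds, the blind forecast that C4-O6 would change before C8-C9 along the path stays open: the calculation does not settle it. Regarding the shape of the path, the forecast that the path would run in two stages does not hold: the path runs in one stage.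

Finally the product end, where the six-membered ring can be checked bond by bond: at 99% of the stretch of the path in which the bonds change the electronic energy at B3LYP-D3(BJ)/def2-SVP in the gas phase is 28.1 kcal/mol below the complex of the two partners, with C4-O6 at 1.38 Å (bond order 0.95), C8-C9 at 1.56 Å (0.92), C4-C9 at 2.49 Å (0.01).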